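We begin at the reactant end of the path, where every bond still stands as it is drawn on the left of this arrow: `C[C:1]#[N+:3][O-:9].COc1ccc(S(=O)(=O)[C:2]#[N:5])cc1>>COc1ccc(S(=O)(=O)[c:2]2[o:9][n:3][c:1](C)[n:5]2)cc1`.

Let us take the two molecules in turn. In `C[C:1]#[N+:3][O-:9]`, C1 carries a methyl group and is triply bonded to N3. N3 bears the positive charge and holds O9, which bears the negative charge. In `COc1ccc(S(=O)(=O)[C:2]#[N:5])cc1`, C2 is triply bonded to N5 on one side and joined to the sulfur of a sulfonyl group on the other. That sulfur sits on a benzene ring with a methoxy group in the para position.

As drawn, from left to right, this step is a 1,3-dipolar cycloaddition of a nitrile oxide to a cyano group.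

Reading across the arrow, we see two bonds form: C1-N5 and O9-C2. Each end of the left-hand molecule meets one atom of the cyano group, C1 meeting N5 and O9 meeting C2. C2 keeps its sulfur, C1 keeps its methyl group, and the new ring runs C2, O9, N3, C1, N5 and back to C2. That is a five-membered ring, with the sulfonyl group on C2 and the methyl group on C1.

Before we put numbers on the board, we fix how they are counted. Unless something else is named, barriers are counted from the complex of the two partners and given in electronic energy, in the gas phase, at B3LYP-D3(BJ)/def2-SVP. The bond orders are of Wiberg's kind, in the IAO basis and the charges are IAO charges.

What separates C1 from N5, and O9 from C2, near the start of the stretch, and what energy goes with that point? In the calculation, at 2% of the stretch of the path in which the bonds change, the electronic energy at B3LYP-D3(BJ)/def2-SVP in the gas phase is 10.1 kcal/mol above the complex of the two partners, with C1-N5 at 2.46 Å (bond order 0.06), O9-C2 at 2.43 Å (0.08).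

Where does the transition state lie? On the computed path, the transition state is reached at 34% of the stretch of the path in which the bonds change.

How high does it stand? The computed path has a barrier of 16.5 kcal/mol in electronic energy above the complex of the two partners at B3LYP-D3(BJ)/def2-SVP in the gas phase. Beside it stands a barrier of 17.0 kcal/mol in electronic energy above the complex of the two partners at ωB97M-V/def2-TZVP//B3LYP-D3(BJ)/def2-SVP in the gas phase.

How far have the two forming bonds come at the transition state? The two forming bonds have made 23% of their change in bond order at the transition state, on average: by that measure (under 40% early, over 60% late) it is early; where it lies on the way, in per cent of the stretch, is another measure.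

Along the path the bonds change in one stage.

Next we take C1-N5 and O9-C2 on the other side of the transition state. In the calculation, at 48% of the stretch of the path in which the bonds change, the electronic energy at B3LYP-D3(BJ)/def2-SVP in the gas phase is 13.7 kcal/mol above the complex of the two partners, with C1-N5 at 1.92 Å (bond order 0.50), O9-C2 at 2.01 Å (0.39).

From the point at 48% of that stretch the energy has 61.1 kcal/mol yet to fall to the minimum at the product end of the path. The calculation gives a -47.4 kcal/mol reaction energy in electronic energy between the minima at the two ends of the path at B3LYP-D3(BJ)/def2-SVP in the gas phase.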